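A: Begin with the region in which the bonds change. At the saddle point two of the reacting atoms form a ring of three atoms with the bridging nitrogen, and the drawn structures show how it closes. The reactant is `C[c:4]1[c:2](O)[n:1][nH][c:3]1O`, a ring of five atoms with a methyl group on C4 and a hydroxyl group on each of C2 and C3.

B: With labels, please.

A: `C[c:4]1[c:2](O)[n:1][nH][c:3]1O` goes to `C[C:4]1=[C:2](O)[N:1]2N[C:3]21O`. N1 and C3 are both neighbours of the ring nitrogen that carries hydrogen, and they are not bonded to each other in the reactant. In the product C3-N1 forms.

B: Then N1, that nitrogen and C3 make a small ring in the product, joined along C3-N1 to a ring of four atoms: N1, C2, C4 and C3. No bond breaks?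

A: None as drawn. The product has a double bond between C2 and C4 and single bonds elsewhere in both rings. C3 ends with four single bonds, one of them to its hydroxyl group.

B: How high is the saddle point above the reactant, and how much of that height remains at the product? And where were the geometries found?

A: The convention comes before any energy: the level is B3LYP-D3(BJ)/def2-SVP in the gas phase and the energies are given in electronic energy, unless something else is named; a barrier is counted from the minimum at the reactant end of the path. The calculation gives a barrier of 87.8 kcal/mol in electronic energy above the minimum at the reactant end of the path at B3LYP-D3(BJ)/def2-SVP in the gas phase. For the product end it gives a 78.7 kcal/mol reaction energy in electronic energy between the minima at the two ends of the path at B3LYP-D3(BJ)/def2-SVP in the gas phase.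

B: What does the barrier come to when the dispersion term is left off?

A: The calculation gives a barrier of 87.1 kcal/mol in electronic energy above the minimum at the reactant end of the path at B3LYP/def2-SVP//B3LYP-D3(BJ)/def2-SVP in the gas phase. As for the shift, going from B3LYP-D3(BJ)/def2-SVP to B3LYP/def2-SVP//B3LYP-D3(BJ)/def2-SVP, in electronic energy in the gas phase, moves the barrier, counted from the minimum at the reactant end of the path, by 0.6 kcal/mol, which counts as about the same. The product end comes with a 78.0 kcal/mol reaction energy in electronic energy between the minima at the two ends of the path at B3LYP/def2-SVP//B3LYP-D3(BJ)/def2-SVP in the gas phase.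

B: Next the two levels with the other basis set. Which way does each move the number?

A: For one of them the calculation gives a barrier of 84.2 kcal/mol in electronic energy above the minimum at the reactant end of the path at M06-2X/def2-TZVP//B3LYP-D3(BJ)/def2-SVP in the gas phase. As for the shift, going from B3LYP-D3(BJ)/def2-SVP to M06-2X/def2-TZVP//B3LYP-D3(BJ)/def2-SVP, in electronic energy in the gas phase, lowers the barrier, counted from the minimum at the reactant end of the path, by 3.6 kcal/mol. Its product end comes with a 72.4 kcal/mol reaction energy in electronic energy between the minima at the two ends of the path at M06-2X/def2-TZVP//B3LYP-D3(BJ)/def2-SVP in the gas phase.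

B: And the remaining level?

A: There the calculation gives a barrier of 82.6 kcal/mol in electronic energy above the minimum at the reactant end of the path at ωB97M-V/def2-TZVP//B3LYP-D3(BJ)/def2-SVP in the gas phase, and the product end comes with a 72.0 kcal/mol reaction energy in electronic energy between the minima at the two ends of the path at ωB97M-V/def2-TZVP//B3LYP-D3(BJ)/def2-SVP in the gas phase.

B: And its shift?

A: By the calculation, going from B3LYP-D3(BJ)/def2-SVP to ωB97M-V/def2-TZVP//B3LYP-D3(BJ)/def2-SVP, in electronic energy in the gas phase, lowers the barrier, counted from the minimum at the reactant end of the path, by 5.2 kcal/mol.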